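The (methoxycarbonyl)methyl member: `COC(=O)C[C:3](=[CH2:1])[CH2:9][S@@:2](C)=[O:6]>>COC(=O)C[C:3]([CH2:1][O:6][S:2]C)=[CH2:9]`. The 4-pyridyl member: `C[S@@:2]([CH2:9][C:3](c1ccncc1)=[CH2:1])=[O:6]>>C[S:2][O:6][CH2:1][C:3](c1ccncc1)=[CH2:9]`. Read from left to right, both reactions drawn here are of one class: each is a [2,3]-sigmatropic rearrangement of an allylic sulfoxide or selenoxide (the Mislow-Evans type).

What stays the same in both: the reacting skeleton. Each reactant is an allylic sulfoxide. S2 carries a methyl group and O6 and is bonded to C9, and C9 is joined to C3, which is double-bonded to the terminal methylene C1. The reacting atoms are C1, C3, C9, S2 and O6, and in both members they form a ring of five atoms at the transition state. C1-O6 forms and C9-S2 breaks. C3-C9 rises to a double bond, while C1-C3 and S2-O6 each drop to a single bond. Each product is an allylic sulfenate ester: C9 is now the terminal methylene, and C1 is a saturated carbon bonded to O6, which links it to S2, still carrying its methyl group.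

The one change is the group on C3, the middle carbon of the allyl unit. C3 itself forms and breaks no bond, and it stands next to C1, where a bond forms, and C9, where one breaks. In the (methoxycarbonyl)methyl member that group is a methylene carrying a methyl ester. In the 4-pyridyl member it is a pyridine ring, bonded to C3 through the carbon opposite its nitrogen.

Two barriers that lie 1.0 kcal/mol or less apart count as too close to call; the barriers are given in electronic energy, all of them at B3LYP-D3(BJ)/def2-SVP; the geometries come from the gas phase for both media; the zero of both barriers is the reactant at its lowest located minimum. The (methoxycarbonyl)methyl member comes to a barrier of 15.8 kcal/mol in the gas phase, the 4-pyridyl member to one of 11.9 kcal/mol, a gap of 3.9 kcal/mol with the 4-pyridyl member as the lower. The barriers in a conductor-like polarizable continuum model of toluene are 17.4 kcal/mol for the (methoxycarbonyl)methyl member and 13.6 kcal/mol for the 4-pyridyl member; between the two lies a gap of 3.8 kcal/mol, the 4-pyridyl member being the lower. From the gas phase to the conductor-like model of toluene the (methoxycarbonyl)methyl member's barrier moves by +1.6 kcal/mol and the 4-pyridyl member's by +1.7 kcal/mol; the gap between the two, counted as the 4-pyridyl member's barrier less the (methoxycarbonyl)methyl member's, changes from -3.9 kcal/mol to -3.8 kcal/mol, by 0.1 kcal/mol. With 156 pairs of 125 reactions of this class counted, a single barrier moves by a median of 1.5 kcal/mol, the gap of a pair by a median of 0.2 kcal/mol, signs left aside; eight of ten gaps stay within 0.6 kcal/mol; 86 of the pairs have a gap that is called in the gas phase: in the conductor-like model of toluene the order is kept in 77 of these, turned round in none and too close to call in 9; the count takes in this pair too. Where a further pair of the class comes in, take the gap in the gas phase as the estimate of the gap in the conductor-like model of toluene, usually to within 0.6 kcal/mol; a barrier by itself moves by 1.5 kcal/mol in the median, at least twice as far as a gap (0.2 kcal/mol); what is counted is what the change of medium does to a pair's gap, not the error of the continuum model. Here the gap moves by 0.1 kcal/mol, which is within the allowance of 0.6 kcal/mol; and the order stands: the lower barrier is the 4-pyridyl member's in the gas phase and in the conductor-like model of toluene.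

How often such an estimate holds was counted on some computed cases of the class; for further cases it may hold less often.

B3LYP-D3(BJ)/def2-SVP puts the gas-phase barriers too low: on the same geometries ωB97M-V/def2-TZVP gives 29.9 kcal/mol for the (methoxycarbonyl)methyl member and 24.3 kcal/mol for the 4-pyridyl member.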